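`CCc1c[c:5]([O:9][CH2:2][CH:11]=[CH2:1])[cH:4][cH:3][cH:6]1`

C4-C1 and O9-C2 are the two bonds at stake in `CCc1c[c:5]([O:9][CH2:2][CH:11]=[CH2:1])[cH:4][cH:3][cH:6]1>>CCC1=C[C:5](=[O:9])[C@@H:4]([CH2:1][CH:11]=[CH2:2])[CH:3]=[CH:6]1`. C4-C1 forms. O9-C2 breaks. As drawn, from left to right, this step is a Claisen-type [3,3]-sigmatropic rearrangement of an allyl vinyl or allyl aryl ether, sulfide or amine.

What is the starting molecule? `[CH2:1]=[CH:11][CH2:2][O:9][c:5]1[cH:4][cH:3][cH:6]c(CC)c1` is an ether. Its benzene ring carries the oxygen O9 at C5, and O9 carries an allyl group. That group runs from the methylene carbon C2 through C11 to the terminal methylene carbon C1, with its double bond between C11 and C1. The ring carbon C4 stands beside C5 and bears one hydrogen.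

What does the step make of it? `[CH2:2]=[CH:11][CH2:1][C@H:4]1[CH:3]=[CH:6]C(CC)=C[C:5]1=[O:9]` is a ketone in a six-membered carbon ring, and that ring is no longer a benzene ring. O9 is now the carbonyl oxygen on C5. C4 is a stereocentre that bears one hydrogen and the allyl group, which is now bound through C1 and has C2 as its terminal methylene carbon.

Which other bonds change? On the oxygen side, C5-O9 rises to a double bond. Inside the ring, C4-C5 drops to a single bond, C4-C3 drops to a single bond, and C3-C6 rises to a double bond. In the allyl chain, C2-C11 rises to a double bond and C11-C1 drops to a single bond.

What else sits on or near the reacting atoms? The one substituent beyond the allyl ether is an ethyl group. It stands on the unlabelled ring carbon across from C4, beside C6. A ring carbon with one hydrogen separates that carbon from C5. The allyl group itself carries no substituent: C2 and C1 each bear two hydrogens and C11 bears one. In the product the ethyl-bearing carbon keeps its ethyl group and is doubly bonded to that neighbouring ring carbon.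

What shape do the reacting atoms take at the saddle point? C4, C5, O9, C2, C11 and C1 form a six-membered ring there, in the shape of a boat. C3-C6, a bond that changes, lies outside that ring.

At B3LYP-D3(BJ)/def2-SVP in the gas phase: electronic energies, counted from the minimum at the reactant end of the path; a bond's progress is the share made of its change in Wiberg bond order between the path's two ends. 37.3 kcal/mol is the barrier, +10.2 kcal/mol the reaction energy. The saddle point has C4-C1 at 2.27 Å (bond order 0.34) and O9-C2 at 2.19 Å (bond order 0.26). There the two forming and breaking bonds have come 54% of their way on the mean; in its class, 2,117 steps computed alike, the median is 44% and eight of ten lie between 37% and 54%: this step lies at the upper edge of that span. Cut in two at their median reaction energy, -16.3 kcal/mol, these steps part so: the more downhill half has its saddle points at a median of 41%, the other half at 46%: in this class the bonds have come less far at the saddle points of the more downhill steps; this step is of the less downhill half. Taken class by class, 87 classes computed alike: the classes' saddle points lie at a median of 27% in the third with the most downhill median reaction energies (-107.9 kcal/mol to -31.5 kcal/mol), 39% in the middle third, 51% in the third at the uphill end (-9.5 kcal/mol to +39.7 kcal/mol); this step's class, at -16.3 kcal/mol, belongs to the middle third; for related steps textbooks know this direction, the more downhill the earlier the saddle point, as the Hammond postulate.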